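How close does a forecast made from the structures alone come to the calculation for this step?

That is a good question, so let us take it slowly. The forecaster could see the structures, the bonds that change, the level and the medium. What stayed hidden from it was every number of the calculation. The structures are these: `C[N-:2][N+:4]#[C:6]C(F)(F)F.CCC/[CH:1]=[CH:7]/C>>CCC[C@H:1]1[C:6](C(F)(F)F)=[N:4][N:2](C)[C@@H:7]1C`. As drawn, from left to right, this step is a 1,3-dipolar cycloaddition of a nitrile imine to an alkene. Partner A is `C[N-:2][N+:4]#[C:6]C(F)(F)F`, which bears N2, N4 and C6, and partner B is `C/[CH:7]=[CH:1]/CCC`, which bears C1 and C7.

Let us read the drawing before anything else. Partner A carries a trifluoromethyl group on C6 and a methyl group on N2, with N4 between them. Partner B carries a propyl group on C1 and a methyl group on C7. Two bonds form, C6-C1 and N2-C7, and the product holds a five-membered ring of C1, C6, N4, N2 and C7. In that ring C1-C7 drops to a single bond, and C6-N4 drops from a triple to a double bond.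

Now follow the forecaster's thinking. The forecaster reasoned that the trifluoromethyl group would pull electron density out of partner A and lower its empty orbital. It reasoned that the filled orbital of partner B would then feed that empty orbital, mainly at C6. The forecaster expected C6-C1 to run ahead of N2-C7, with the nitrogen-carbon distance the longer of the two. For the barrier, the forecaster argued that a reactive dipole and the trifluoromethyl group would help, and that reaching both ends of a trans internal alkene would cost something. The forecaster concluded that a strongly exothermic step should have an early transition state, with both forming bonds still long.

Now we can open the calculation, and we begin with its ground rules. The setting, unless another is named: electronic energy, M06-2X/def2-TZVP//B3LYP-D3(BJ)/def2-SVP, the gas phase, with a barrier measured from the separated molecules. Between the two ends of the step stands a -71.8 kcal/mol reaction energy at M06-2X/def2-TZVP//B3LYP-D3(BJ)/def2-SVP in the gas phase, in electronic energy, between the separate, relaxed molecules of the two sides. The climb to the transition state comes out as a barrier of 8.6 kcal/mol at M06-2X/def2-TZVP//B3LYP-D3(BJ)/def2-SVP in the gas phase, in electronic energy, above the separated molecules. The blind forecast of 13.0 kcal/mol for the barrier in electronic energy above the separated molecules at M06-2X/def2-TZVP//B3LYP-D3(BJ)/def2-SVP in the gas phase came out 4.4 kcal/mol too high.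

Next, look at the geometry of that transition state, one new bond at a time. On the carbon side the optimised structure has a C6-C1 distance of 2.23 Å at the transition state. The forecast of 2.20 Å for C6-C1 came out 0.03 Å too short, which counts as a hit. On the nitrogen side it has an N2-C7 distance of 2.63 Å. The forecast of 2.45 Å for N2-C7 came out 0.18 Å too short. For comparison, the finished ring holds a C6-C1 distance of 1.52 Å at the product end of the path and an N2-C7 distance of 1.48 Å.

Pulling each partner into its transition-state geometry has a price, and the calculation can show it to us partner by partner. For partner A it has an electronic distortion energy of partner A of 11.9 kcal/mol at B3LYP-D3(BJ)/def2-SVP in the gas phase. For partner B it has an electronic distortion energy of partner B of 3.9 kcal/mol at B3LYP-D3(BJ)/def2-SVP in the gas phase. The distorted partners then meet with an electronic interaction energy of -14.1 kcal/mol between the two distorted partners at the transition state at B3LYP-D3(BJ)/def2-SVP in the gas phase.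

One last question remains. By bond order is meant the Wiberg bond order in the IAO basis, by charge the IAO charge, at B3LYP-D3(BJ)/def2-SVP. The two new bonds at the saddle point show a bond order of 0.26 for C6-C1 at the transition state and a bond order of 0.15 for N2-C7. Around the frame of the reacting atoms the same structure has a bond order of 1.93 for C6-N4, a bond order of 1.66 for C1-C7 and a bond order of 1.55 for N2-N4. Put on a scale from one end of the path to the other, C6-C1 stands at 26% of its change in bond order. On that same scale, N2-C7 stands at 15% of its change in bond order. The two forming bonds have made 21% of their change in bond order on average. The blind forecast that the transition state would be early holds: the transition state is early.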